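What do the atoms do when this alcohol meets this ketone, and how high is the climb?

Let us start from the drawing: `C1COC([CH2:1][OH:3])O1.C[C:9](CF)=[O:6]>>C1COC([CH:1]=[O:3])O1.C[C@H:9](CF)[OH:6]`. The alcohol `[OH:3][CH2:1]C1OCCO1` carries a five-membered ring with two oxygens in it. C1 hangs on the ring carbon that stands between those two oxygens, and C1 also bears H1 and O3, with H3 on O3. In the ketone `C[C:9](=[O:6])CF`, C9 is doubly bonded to O6 and carries a methyl group and a fluoromethyl group. Comparing the two sides, H1-C9 and H3-O6 form, while H1-C1 and O3-H3 break. C1-O3 rises to a double bond and C9-O6 drops to a single bond. As drawn, from left to right, this step is an uncatalysed transfer of two hydrogens from an alcohol to a carbonyl group.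

Now, here is what a blind forecast expected from the structures alone. The forecaster reasoned that the fluoromethyl group would make C9 a better acceptor for H1 and O6 less basic. It expected H1 to move ahead of H3, so that H1-C1 would change before O3-H3. The forecaster pictured a path in two stages with the proton motion ending past the saddle point. The forecaster judged the overall change close to thermoneutral and so expected a transition state near the middle of the path. It reasoned that the lack of any metal or acid help should cost energy and that the fluorine should trim that cost somewhat.

Now we can turn to the calculation, and two conventions come with it. For the energies, unless the sentence names something else, read every energy as electronic energy at B3LYP-D3(BJ)/def2-SVP in the gas phase and every barrier as measured from the complex of the two partners. For the bonds, by bond order is meant the Wiberg bond order in the IAO basis, by charge the IAO charge.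

Follow H1 and H3 along the path, each between its two heavy atoms. 1% into the stretch of the path in which the bonds change, the electronic energy at B3LYP-D3(BJ)/def2-SVP in the gas phase stands at 11.7 kcal/mol above the complex of the two partners; H1-C9 is 1.90 Å long (bond order 0.05), H3-O6 is 1.62 Å long (0.11), H1-C1 is 1.10 Å long (0.89), O3-H3 is 0.98 Å long (0.76).

Where does the transition state lie? The transition state is reached at 38% of the stretch of the path in which the bonds change. The blind forecast that the transition state would be central holds: judged by how far the bond changes have come at the transition state, 51% on average (under 40% early, over 60% late), the transition state is central; the per cent of the stretch says where it lies on the way, which is another measure.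

How high is that transition state? The calculation gives a barrier of 38.1 kcal/mol at ωB97M-V/def2-TZVP//B3LYP-D3(BJ)/def2-SVP in the gas phase, in electronic energy, above the complex of the two partners, and beside it stands a barrier of 32.6 kcal/mol at B3LYP-D3(BJ)/def2-SVP in the gas phase, in electronic energy, above the complex of the two partners. The blind forecast of 33.0 kcal/mol for the barrier in electronic energy above the complex of the two partners at B3LYP-D3(BJ)/def2-SVP in the gas phase lies 0.4 kcal/mol over the calculated value and counts as a hit.

Do the bonds change together or one after the other? The blind forecast that H1-C1 would change before O3-H3 along the path does not hold: along the path O3-H3 and H1-C1 change together. Among the breaking bonds, H1-C1 has made half of its change by 38% of the stretch of the path in which the bonds change; O3-H3 has made half of its change by 37% of that stretch. The two bonds that form are the other pair: along the path H3-O6 and H1-C9 change together. As to the shape of the path, the blind forecast that the path would run in two stages does not hold: along the path the bonds change in one stage.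

Return now to H1-C9 and H3-O6 at the next point. 95% into the stretch of the path in which the bonds change, the electronic energy at B3LYP-D3(BJ)/def2-SVP in the gas phase stands at 17.5 kcal/mol above the complex of the two partners; H1-C9 is 1.11 Å long (bond order 0.87), H3-O6 is 0.98 Å long (0.80), H1-C1 is 1.88 Å long (0.06), O3-H3 is 1.80 Å long (0.07). From the point at 95% of that stretch the energy has 5.7 kcal/mol yet to fall to the minimum at the product end of the path. The step comes out with an 11.8 kcal/mol reaction energy at B3LYP-D3(BJ)/def2-SVP in the gas phase, in electronic energy, between the minima at the two ends of the path. At this level and between these minima, the step is more uphill than the nearly thermoneutral change that the forecaster expected.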